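`COC(OC)[C:1](=O)[O:6]/[C:5](C)=[CH:2]\[C:9](C(F)(F)F)=[O:3]`

Notes on this one, groups first. C1 is a carbonyl carbon with a dimethoxymethyl group on it, and its remaining bond goes to O6, so this is an ester. O6 is bonded to C5, which carries a methyl group and a double bond to C2. C2 bears one hydrogen and is bonded to C9. C9 is a ketone carbon: it carries a trifluoromethyl group and the carbonyl oxygen O3. The whole thing is one neutral open chain, with no ring drawn anywhere. As drawn, O6 and C9 are cis across the C2-C5 double bond.

The reaction as drawn: `COC(OC)[C:1](=O)[O:6]/[C:5](C)=[CH:2]\[C:9](C(F)(F)F)=[O:3]>>COC(OC)[C:1](=O)[O:3]/[C:9](C(F)(F)F)=[CH:2]\[C:5](C)=[O:6]`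

The step drawn here, read from left to right, is a 1,5-shift of an acyl group between the two oxygens of an enol ester of a 1,3-dicarbonyl compound.

The acyl group here is C1 with its carbonyl oxygen and its dimethoxymethyl group, and nothing inside that unit changes. C1 has two oxygens to reckon with: O6, where it is attached, and O3, at the other end of the chain. O6-C1 breaks. O3-C1 forms. Between those two oxygens runs the chain O3, C9, C2, C5, O6, and all four of its bonds change. C2-C5 drops to a single bond. C9-C2 rises to a double bond. O3-C9 drops to a single bond. C5-O6 rises to a double bond. The hydrogen on C2, the methyl group on C5 and the trifluoromethyl group on C9 all stay where they are. What is new in the product: O3 is now the ester oxygen on C1, C9 is an enol carbon bearing O3 and the trifluoromethyl group, and C5 is a ketone carbon bearing the methyl group and O6.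

B3LYP-D3(BJ)/def2-SVP, gas phase, for energies, geometries and harmonic frequencies alike; in this class one molecule passes through the saddle point, and both barriers count from the reactant at its lowest located minimum. Zero-point energy is what a molecule's vibrations keep at absolute zero; a barrier takes in its change from starting point to saddle point. The barrier goes from 10.3 kcal/mol in electronic energy to 9.8 kcal/mol with zero-point energy: by -0.5 kcal/mol. In the 213 reactions counted for this class the median correction is -0.5 kcal/mol, four in five from -0.9 kcal/mol to -0.3 kcal/mol. A margin of 0.4 kcal/mol around the electronic barrier less 0.5 kcal/mol took in at least four in five of these reactions: keep it for a further reaction. For this reaction the median correction gives 9.8 kcal/mol, the computed barrier 9.8 kcal/mol: a gap of 0.0 kcal/mol, inside the margin.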